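Reading the drawing first: `Clc1cccc([N:1]=[N+:5]=[N-:6])c1.O=[N+]([O-])[C:2]1=[CH:8]CCC1>>O=[N+]([O-])[C@@:2]12CCC[C@@H:8]1[N:1](c1cccc(Cl)c1)[N:5]=[N:6]2`. The alkene partner is a five-membered carbon ring bearing a nitro group. That nitro group stands on C2, which is double-bonded to C8, and C8 carries one hydrogen. In the azide, N1 bears the chlorinated aryl ring, N5 sits in the middle of the chain and N6 is the free end. N1-C8 forms and N6-C2 forms, and these two new bonds close a ring onto the carbocycle. C8-C2 drops to a single bond, and so does N1-N5. The step drawn here, read from left to right, is a 1,3-dipolar cycloaddition of an azide to an alkene.

From these structures one would expect the nitro group to bring the alkene's frontier orbitals down, which should lower the barrier somewhat. The forecaster reasoned that the chlorine on the aryl ring would pull the azide orbitals down and partly offset that advantage. The forecaster argued that two new sigma bonds in place of two pi bonds should make the step strongly exothermic. The forecaster thought that a quaternary carbon bearing the nitro group would trim that gain, and that lost conjugation between the nitro group and the alkene would trim it too.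

Now for numbers: what follows is electronic energy at ωB97M-V/def2-TZVP on geometries from B3LYP-D3(BJ)/def2-SVP in the gas phase, with each barrier counted from the separated molecules, wherever nothing else is named. The calculation finds a barrier that comes to 15.4 kcal/mol in electronic energy above the separated molecules at ωB97M-V/def2-TZVP//B3LYP-D3(BJ)/def2-SVP in the gas phase. On the height of the climb, the blind forecast of 21.0 kcal/mol for the barrier in electronic energy above the separated molecules at ωB97M-V/def2-TZVP//B3LYP-D3(BJ)/def2-SVP in the gas phase proved 5.6 kcal/mol too high.

Next, the kinds of energy, starting from that bare electronic value. Zero-point energy is the vibrational energy that a molecule keeps even in its lowest state. Zero-point energy gives a barrier that comes to 16.3 kcal/mol in electronic energy with zero-point energy above the separated molecules at ωB97M-V/def2-TZVP//B3LYP-D3(BJ)/def2-SVP in the gas phase. Enthalpy gives a barrier that comes to 15.8 kcal/mol in enthalpy above the separated molecules at ωB97M-V/def2-TZVP//B3LYP-D3(BJ)/def2-SVP in the gas phase. Free energy brings a barrier that comes to 29.5 kcal/mol in free energy (harmonic, 1 atm) above the separated molecules at ωB97M-V/def2-TZVP//B3LYP-D3(BJ)/def2-SVP in the gas phase. Treating the low modes differently brings a barrier that comes to 30.7 kcal/mol in free energy (low modes after Grimme, 1 atm) above the separated molecules at ωB97M-V/def2-TZVP//B3LYP-D3(BJ)/def2-SVP in the gas phase. Changing the standard state brings a barrier that comes to 27.6 kcal/mol in free energy (harmonic, 1 M) above the separated molecules at ωB97M-V/def2-TZVP//B3LYP-D3(BJ)/def2-SVP in the gas phase, and with the low modes treated as before, a barrier that comes to 28.8 kcal/mol in free energy (low modes after Grimme, 1 M) above the separated molecules at ωB97M-V/def2-TZVP//B3LYP-D3(BJ)/def2-SVP in the gas phase.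

Now the methods, with the structures left alone. On the geometries optimised at B3LYP-D3(BJ)/def2-SVP, the saddle point's and those of the minima on both sides, the barrier in electronic energy above the separated molecules in the gas phase comes to 9.7 kcal/mol at B3LYP-D3(BJ)/def2-SVP, 18.6 kcal/mol at B3LYP/6-31G(d), 13.4 kcal/mol at M06-2X/6-31G(d), 13.3 kcal/mol at PBE0-D3(BJ)/def2-TZVP and 15.4 kcal/mol at ωB97M-V/def2-TZVP. Taking each against the geometry's own level, in electronic energy in the gas phase, the change from B3LYP-D3(BJ)/def2-SVP to B3LYP/6-31G(d)//B3LYP-D3(BJ)/def2-SVP raises the barrier, counted from the separated molecules, by 8.9 kcal/mol. On the next comparison, in electronic energy in the gas phase, the change from B3LYP-D3(BJ)/def2-SVP to M06-2X/6-31G(d)//B3LYP-D3(BJ)/def2-SVP raises the barrier, counted from the separated molecules, by 3.7 kcal/mol. And for the triple-zeta hybrid, in electronic energy in the gas phase, the change from B3LYP-D3(BJ)/def2-SVP to PBE0-D3(BJ)/def2-TZVP//B3LYP-D3(BJ)/def2-SVP raises the barrier, counted from the separated molecules, by 3.6 kcal/mol.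

One more comparison remains. At B3LYP-D3(BJ)/def2-SVP, in electronic energy, a conductor-like polarizable continuum model of acetonitrile in place of the gas phase moves the barrier, counted from the separated molecules, by 0.2 kcal/mol: the two values count as about the same. At B3LYP-D3(BJ)/def2-SVP, in electronic energy, the SMD (solvation model based on density) continuum model of acetonitrile in place of the gas phase moves the barrier, counted from the separated molecules, by 0.6 kcal/mol: the two values count as about the same. At B3LYP-D3(BJ)/def2-SVP, in electronic energy, a conductor-like polarizable continuum model of toluene in place of the gas phase moves the barrier, counted from the separated molecules, by 0.2 kcal/mol: the two values count as about the same. At B3LYP-D3(BJ)/def2-SVP, in electronic energy, the SMD (solvation model based on density) continuum model of toluene in place of the gas phase moves the barrier, counted from the separated molecules, by 0.1 kcal/mol: the two values count as about the same.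

Where the step leads is the remaining question. The step has a -24.0 kcal/mol reaction energy in electronic energy between the minima at the two ends of the path at ωB97M-V/def2-TZVP//B3LYP-D3(BJ)/def2-SVP in the gas phase. The step also shows a -17.9 kcal/mol reaction energy in electronic energy between the minima at the two ends of the path at B3LYP-D3(BJ)/def2-SVP in the gas phase. The calculation also has a -33.6 kcal/mol reaction energy in electronic energy between the separate, relaxed molecules of the two sides at ωB97M-V/def2-TZVP//B3LYP-D3(BJ)/def2-SVP in the gas phase. The blind forecast of -28.0 kcal/mol for the reaction energy in electronic energy between the separate, relaxed molecules of the two sides at ωB97M-V/def2-TZVP//B3LYP-D3(BJ)/def2-SVP in the gas phase proved 5.6 kcal/mol too high.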